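Start with the groups that sit on the reacting atoms, as you can read them off the drawing: `CC(=O)[N-:6][N+:8](C)=[CH2:5].CO[CH:2]=[CH2:7]>>CO[C@H:2]1[N:6](C(C)=O)[N:8](C)[CH2:5][CH2:7]1`. As drawn, from left to right, this step is a 1,3-dipolar cycloaddition of an azomethine imine to an alkene.

What does the azomethine imine offer you? Its reacting part is a chain of three atoms: C5, N8 and N6. C5 is a methylene end with two hydrogens, joined by a double bond to N8. N8 carries a methyl group and the formal positive charge. N6, bonded to N8, carries an acetyl group and the formal negative charge, with the carbonyl carbon of that group attached directly to it.

And the alkene? Its two carbons are different. C2 bears a methoxy group, attached through oxygen, and one hydrogen. C7 is a methylene end with two hydrogens.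

Which atoms meet? Follow the labels across the arrow. C5 of the azomethine imine meets C7 of the alkene, and C5-C7 is a new bond. N6 meets C2, and N6-C2 is a new bond. What gives way in exchange? C5-N8 drops to a single bond, and C7-C2 drops to a single bond.

What is new in the product? It holds a saturated five-membered ring made of two carbons from the alkene, the methylene carbon and the two nitrogens, which stay bonded to each other. The formal charges are gone. C2 now bears the methoxy group, one hydrogen and N6, and it is drawn as a stereocentre. N6 keeps its acetyl group, and N8 keeps its methyl group.

Gas phase, electronic energies, barriers from the separated molecules; the geometries come from B3LYP-D3(BJ)/def2-SVP. 13.5 kcal/mol at B3LYP/def2-SVP, 5.2 kcal/mol at B3LYP-D3(BJ)/def2-SVP: this step's barrier moves by -8.3 kcal/mol between the two. Of its class 95 steps are computed alike: for them that move has a median of -9.6 kcal/mol, and eight of ten lie between -10.3 kcal/mol and -8.2 kcal/mol: this step lies inside that span. A next step of this class computed alike: its barrier at B3LYP/def2-SVP plus the class's median, give or take 1.4 kcal/mol, is what to expect at B3LYP-D3(BJ)/def2-SVP: it held in eight of ten or more of these steps. On this step itself 13.5 kcal/mol with the median added gives 3.9 kcal/mol, 1.3 kcal/mol from the 5.2 kcal/mol at B3LYP-D3(BJ)/def2-SVP: within that allowance; with nothing added the two barriers lie 8.3 kcal/mol apart; this step is itself among the 95 steps counted.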